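The bonds to be made and broken are named by the labels of the reaction `C#[C:2][CH2:8][N:3](O)[C:9](C)=O>>O[N:3]=[CH2:8].C#[C:2][C:9](C)=O`: C9-C2 forms, while C8-C2 and N3-C9 break. A class here gathers steps in which the same bonds change; in this step a carbon-carbon bond forms, a carbon-carbon bond breaks, a carbon-nitrogen bond breaks and a carbon-nitrogen single bond becomes a double bond; its fellow members are steps that start from one molecule, from two public data sets, recomputed here. For the class it counts which bonds change and which of them share an atom, nothing else in the molecule; no member has more than 10 non-hydrogen atoms. The reactant is a single molecule, an acetamide whose nitrogen N3 carries three substituents: a hydroxyl group, the acetyl group through its carbonyl carbon C9, and a propargyl group through its methylene carbon C8. C8 bears two hydrogens and links N3 to C2, the internal carbon of a terminal alkyne. C9 bears a methyl group and the carbonyl oxygen, and its third neighbour in the drawing is N3. C2 is triple-bonded to the terminal carbon, which bears one hydrogen. The four bonds that change connect four atoms, C2, C8, N3 and C9, and at the saddle point these reacting atoms form a ring of four atoms. Two molecules leave the step. One is formaldehyde oxime, in which C8-N3 rises to a double bond, N3 bears the hydroxyl group and C8 bears two hydrogens. The other is an alkynyl ketone, in which the new C9-C2 bond joins the alkyne carbon directly to the acetyl carbonyl carbon. Counted from the minimum at the reactant end of the path: electronic energies, gas phase, geometries from B3LYP-D3(BJ)/def2-SVP throughout. 86.7 kcal/mol at B3LYP/def2-SVP, 85.4 kcal/mol at B3LYP-D3(BJ)/def2-SVP: this step's barrier moves by -1.3 kcal/mol between the two. In its class, 162 steps computed alike, the same change comes to -0.6 kcal/mol in the median and to between -1.7 kcal/mol and +0.2 kcal/mol in eight of ten: this step lies inside that span. The class's median move, -0.6 kcal/mol, is smaller than the allowance, so it is the allowance that counts; for a next step of this class computed alike, add the class's median to its barrier at B3LYP/def2-SVP and allow 1.1 kcal/mol either way for the barrier at B3LYP-D3(BJ)/def2-SVP: the sum lay that near in eight of ten or more of the steps counted. This step's own barriers, 86.7 kcal/mol at B3LYP/def2-SVP and 85.4 kcal/mol at B3LYP-D3(BJ)/def2-SVP, differ by 1.3 kcal/mol; with the median added the sum reads 86.1 kcal/mol and misses by 0.7 kcal/mol: within the allowance. This step is one of the 162 steps counted.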